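`COCC[N+:8]([B-:2](F)(F)[CH2:1][CH:9]=[CH2:5])=[CH2:3]>>COCC[N:8]([B:2](F)F)[CH2:3][CH2:5][CH:9]=[CH2:1]`

`CCC(=O)C[N+:8]([B-:2](F)(F)[CH2:1][CH:9]=[CH2:5])=[CH2:3]>>CCC(=O)C[N:8]([B:2](F)F)[CH2:3][CH2:5][CH:9]=[CH2:1]`

One class holds both reactions shown: taken from left to right as drawn, either one is a transfer of the allyl group from boron to the imine carbon within the adduct of an allylborane with an imine, over a ring of six, giving an aminoborane.

The working part of the molecule is identical in the methoxymethyl member and the propanoyl member, and one molecule goes in and one comes out. On the left-hand side of each, N8 carries a positive charge and is double-bonded to the methylene carbon C3. N8 is also bonded to B2, which carries a negative charge, two fluorines and an allyl group, attached through C1 and ending in the C5-C9 double bond. On the right-hand side of each stands a neutral aminoborane: N8 is bonded to B2 and to a four-carbon chain running C3, C5, C9, C1, with a terminal double bond. The new bond is C5-C3, and C1-B2 is lost. C5-C9 drops to a single bond, N8-C3 drops to a single bond, and C9-C1 rises to a double bond. The one changed group is methoxymethyl in the methoxymethyl member and propanoyl in the propanoyl member. On both sides of each reaction, that group stands on a methylene carbon bonded to N8. It sits further off, with that methylene between it and N8.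

Both reaction energies are defined alike: the difference between the reactant and the product, each at its lowest located minimum, with the left-hand side subtracted; neither the level nor the medium changes: each number is a reaction energy at B3LYP-D3(BJ)/def2-SVP in the gas phase; reaction energies are ranked with their signs, the more negative being the lower, and not ranked at 1.0 kcal/mol or less apart; structures are not part of the comparison: reactants and products are those of B3LYP-D3(BJ)/def2-SVP, and so are the harmonic frequencies; the conditions behind a free energy are an ideal gas at 1 atm for each molecule, and 298.15 K.

In electronic energy the methoxymethyl member shows a reaction energy of -24.8 kcal/mol, the propanoyl member one of -25.5 kcal/mol: too close to call, the difference being 0.7 kcal/mol.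

Taken in free energy, the reaction energy is -22.8 kcal/mol in the methoxymethyl member's case and -24.2 kcal/mol in the propanoyl member's; the propanoyl member's reaction energy is the lower of the two, by 1.4 kcal/mol.

Subtracting the methoxymethyl member's reaction energy from the propanoyl member's gives the energy of a formal exchange: the propanoyl member's reaction forwards, the methoxymethyl member's backwards.

The shifts from electronic energy to free energy are +2.0 kcal/mol (the methoxymethyl member) and +1.3 kcal/mol (the propanoyl member); the difference was -0.7 kcal/mol and becomes -1.4 kcal/mol: a change of 0.7 kcal/mol.

The count for this class covers 182 pairs built from 134 reactions: a reaction energy shifts by 1.7 kcal/mol in the median, a difference by 0.5 kcal/mol (sizes only); eight in ten differences change by 0.9 kcal/mol at most; for the 102 pairs that can be ranked in electronic energy, the ranking in free energy is the same in 87, reversed in none and too close to call in 15; this pair was itself counted for the class.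

For a pair of the class that was not counted, take the difference as it stands in electronic energy and use that value in free energy: eight pairs out of ten stay within 0.9 kcal/mol; of the 102 ranked pairs the ranking survives in 87; single reaction energies are shifted at least twice as much, 1.7 kcal/mol against 0.5 kcal/mol in the median; whether the harmonic treatment is right in itself, these counts do not say.

For this pair the rule is off by 0.7 kcal/mol, a miss within the 0.9 kcal/mol that covers eight pairs in ten; no ranking can be given in electronic energy; in free energy the propanoyl member is the lower.

How often such an estimate holds was counted on some computed cases of the class; for further cases it may hold less often.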